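The groups at the reacting atoms can be read from the step as drawn: `C[N+:6](=[CH2:4])[N-:8]C(=O)C(F)(F)F.c1coc([C:3]#[CH:1])n1>>C[N:6]1[CH2:4][CH:1]=[C:3](c2ncco2)[N:8]1C(=O)C(F)(F)F`. As drawn, from left to right, this step is a 1,3-dipolar cycloaddition of an azomethine imine to an alkyne. The azomethine imine `C[N+:6](=[CH2:4])[N-:8]C(=O)C(F)(F)F` contains an open chain of three atoms, C4, N6 and N8. C4 is an unsubstituted methylene end, bearing two hydrogens and double-bonded to N6. N6 carries a methyl group and the formal positive charge. N8, joined to N6 by a single bond, carries the formal negative charge and a trifluoroacetyl group, whose carbonyl carbon is bonded directly to N8. The alkyne `c1coc([C:3]#[CH:1])n1` is terminal. C1 bears one hydrogen. C3 bears an oxazole ring, attached through the ring carbon that lies between the ring oxygen and the ring nitrogen. Two bonds form: C4-C1 joins the methylene end to the hydrogen-bearing alkyne carbon, and N8-C3 joins the acylated nitrogen to the alkyne carbon that holds the oxazole. C4-N6 drops to a single bond, and C1-C3 drops to a double bond. The product `C[N:6]1[CH2:4][CH:1]=[C:3](c2ncco2)[N:8]1C(=O)C(F)(F)F` contains a new five-membered ring made up of N6, C4, C1, C3 and N8, and neither nitrogen bears a formal charge. Electronic energies in the gas phase, barriers from the separated molecules; both levels on geometries from B3LYP-D3(BJ)/def2-SVP. 4.4 kcal/mol at B3LYP-D3(BJ)/def2-SVP, 9.2 kcal/mol at B3LYP-D3(BJ)/def2-TZVP: this step's barrier moves by +4.8 kcal/mol between the two. In its class the 392 steps computed alike have a median move of +4.2 kcal/mol; eight of ten moves range from +3.2 kcal/mol to +5.2 kcal/mol: this step lies inside that span. The barrier at B3LYP-D3(BJ)/def2-TZVP of a next step computed alike is estimated by its barrier at B3LYP-D3(BJ)/def2-SVP with the class's median added, give or take 1.0 kcal/mol: in eight of ten cases or more a counted step stayed within the allowance. Left as they are, this step's two barriers are 4.8 kcal/mol apart; once the median is added the distance is 0.6 kcal/mol (the sum: 8.6 kcal/mol): within the allowance. None of the 392 steps counted is this step.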